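As drawn, the reactant `C1CC1/[C:1](=[CH:7]/[CH:4]=[CH2:3])[CH:5]=[CH2:2]` is an open chain of six trigonal carbons that carries three double bonds. A cyclopropyl group sits on C1, which also bears the vinyl arm made of C5 and C2. On the other side C1 is joined to C7, and the chain runs on through C4 to the methylene end C3. The two ends of the chain, C2 and C3, are both unsubstituted methylene carbons. In the product `C1CC1[C:1]1=[CH:5][CH2:2][CH2:3][CH:4]=[CH:7]1` these ends are linked, so a six-membered ring has closed. The bond C3-C2 forms. C3-C4, C7-C1 and C5-C2 each drop to a single bond, while C4-C7 and C1-C5 each rise to a double bond. The cyclopropyl ring is unchanged on both sides, and C1 stays trigonal.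

The forecaster reasoned that the barrier would be set mostly by the cost of bending the chain toward the ring and by some loss of delocalisation on the way. It reasoned that a substituent on an internal carbon should not change the reacting ends much. The barrier was therefore expected to lie close to that of the unsubstituted parent triene, or perhaps slightly under it. For the reaction energy, the forecaster argued that trading one pi bond for a sigma bond in a six-membered ring should release energy, and that the product would keep a conjugated diene with the cyclopropyl group still on a trigonal carbon.

A convention is needed before any height is quoted: barriers are counted from the reactant at its lowest located minimum; unless something else is named they are given in electronic energy, in the gas phase, at ωB97M-V/def2-TZVP//B3LYP-D3(BJ)/def2-SVP. For this closure the calculation gives a barrier in electronic energy above the reactant at its lowest located minimum at ωB97M-V/def2-TZVP//B3LYP-D3(BJ)/def2-SVP in the gas phase that comes to 30.5 kcal/mol. The blind forecast of 30.0 kcal/mol for the barrier in electronic energy above the reactant at its lowest located minimum at ωB97M-V/def2-TZVP//B3LYP-D3(BJ)/def2-SVP in the gas phase was 0.5 kcal/mol too low, which counts as a hit. Across the step as a whole, the two sides are separated by a reaction energy of -19.7 kcal/mol in electronic energy between the separate, relaxed molecules of the two sides at ωB97M-V/def2-TZVP//B3LYP-D3(BJ)/def2-SVP in the gas phase. On that quantity, the blind forecast of -17.0 kcal/mol for the reaction energy in electronic energy between the separate, relaxed molecules of the two sides at ωB97M-V/def2-TZVP//B3LYP-D3(BJ)/def2-SVP in the gas phase was 2.7 kcal/mol too high.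

The starting point is the next thing to vary. The same saddle point also has a barrier in electronic energy above the minimum at the reactant end of the path at ωB97M-V/def2-TZVP//B3LYP-D3(BJ)/def2-SVP in the gas phase that comes to 24.3 kcal/mol.

Next comes the level of theory: with the saddle point and the minima on both sides kept as optimised at B3LYP-D3(BJ)/def2-SVP, the barrier in electronic energy above the reactant at its lowest located minimum in the gas phase comes to 28.0 kcal/mol at B3LYP-D3(BJ)/def2-SVP, 27.9 kcal/mol at B3LYP-D3(BJ)/6-31G(d), 29.6 kcal/mol at M06-2X/6-31G(d), 29.6 kcal/mol at ωB97X-D/def2-SVP and 30.5 kcal/mol at ωB97M-V/def2-TZVP. Against the geometry's own level, going from B3LYP-D3(BJ)/def2-SVP to B3LYP-D3(BJ)/6-31G(d)//B3LYP-D3(BJ)/def2-SVP, in electronic energy in the gas phase, moves the barrier, counted from the reactant at its lowest located minimum, by 0.0 kcal/mol, which counts as about the same. With another functional, going from B3LYP-D3(BJ)/def2-SVP to M06-2X/6-31G(d)//B3LYP-D3(BJ)/def2-SVP, in electronic energy in the gas phase, raises the barrier, counted from the reactant at its lowest located minimum, by 1.7 kcal/mol. Likewise, going from B3LYP-D3(BJ)/def2-SVP to ωB97X-D/def2-SVP//B3LYP-D3(BJ)/def2-SVP, in electronic energy in the gas phase, raises the barrier, counted from the reactant at its lowest located minimum, by 1.6 kcal/mol.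

The medium comes last. For toluene, going from the gas phase to a conductor-like polarizable continuum model of toluene at B3LYP-D3(BJ)/def2-SVP, in electronic energy, moves the barrier, counted from the reactant at its lowest located minimum, by 0.1 kcal/mol, which counts as about the same, and going from the gas phase to the SMD (solvation model based on density) continuum model of toluene at B3LYP-D3(BJ)/def2-SVP, in electronic energy, moves the barrier, counted from the reactant at its lowest located minimum, by 0.7 kcal/mol, which counts as about the same. For acetonitrile, going from the gas phase to a conductor-like polarizable continuum model of acetonitrile at B3LYP-D3(BJ)/def2-SVP, in electronic energy, moves the barrier, counted from the reactant at its lowest located minimum, by 0.1 kcal/mol, which counts as about the same, and going from the gas phase to the SMD (solvation model based on density) continuum model of acetonitrile at B3LYP-D3(BJ)/def2-SVP, in electronic energy, moves the barrier, counted from the reactant at its lowest located minimum, by 0.8 kcal/mol, which counts as about the same.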